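`C[C@:4]12C[C@H:3]1[C@H:1]1N[C@H:8]12`

What has to happen to C4-C3, C1-C8, C4-C8 and C3-C1 in `C[C@:4]12C[C@H:3]1[C@H:1]1N[C@H:8]12>>C[C:4]1=[CH:8]N[CH:1]=[CH:3]C1`? The bonds that change in this step: two carbon-carbon bonds break and two carbon-carbon single bonds become double bonds; the members of its class, steps that start from one molecule, drawn from two public data sets and recomputed here, share this pattern. In the steps of one class the same bonds change and the same ones share an atom; the members have at most 10 non-hydrogen atoms.

What is the reactant? It is a tricycle with no double bond, built on a four-membered carbon ring that runs C4, C3, C1, C8. C4-C3 and C1-C8 are opposite edges of that ring, and C4-C8 and C3-C1 are its other two edges, single bonds as drawn.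

What else shares the two edges that break? Each belongs to a three-membered ring as well: a methylene carbon bridges C4 and C3, and a nitrogen bearing one hydrogen bridges C1 and C8.

What sits on the four carbons? C4 bears the methyl group and has no hydrogen, while C3, C1 and C8 bear one hydrogen each.

What is new in the product? One six-membered ring replaces the three rings of the reactant, with the methylene carbon and the nitrogen opposite each other. C4-C8 rises to a double bond and C3-C1 rises to a double bond. The methyl group now stands on a doubly bonded ring carbon, C4, and C8, C1 and C3 are doubly bonded ring carbons with one hydrogen each.

Counted from the minimum at the reactant end of the path: electronic energies, gas phase, geometries from B3LYP-D3(BJ)/def2-SVP throughout.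

The barrier of this step: 50.8 kcal/mol at B3LYP-D3(BJ)/def2-SVP; 52.6 kcal/mol at ωB97M-V/def2-TZVP; the move, +1.8 kcal/mol. For that change the class's median is +4.6 kcal/mol over 67 steps computed alike; eight of ten lie between +2.3 kcal/mol and +6.7 kcal/mol; this step lies under the lower end of that span. What carries over to a next step computed alike is the barrier at B3LYP-D3(BJ)/def2-SVP plus the class's median, with an allowance of 2.3 kcal/mol, as an estimate of the barrier at ωB97M-V/def2-TZVP: it held in eight of ten or more of these steps. On this step itself the barrier at B3LYP-D3(BJ)/def2-SVP lies 1.8 kcal/mol from the one at ωB97M-V/def2-TZVP; the median added brings it to 55.4 kcal/mol, 2.8 kcal/mol away: outside the allowance; on this step the median added makes the miss larger, not smaller. This step belongs to the 67 steps counted.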